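Notes to self on a hydroxyl shift. What the forecaster could see: the two drawn structures, the list of bonds that change, the level and the medium. What it could not see: any number from the calculation.

The reaction is `C/[C:3](O)=[C:7](\N)[C:1](C)(C)[OH:5]>>C[C:3](O)([OH:5])[C:7](N)=[C:1](C)C`. In the reactant `C/[C:3](O)=[C:7](\N)[C:1](C)(C)[OH:5]`, O5 is the hydroxyl oxygen on C1, a carbon that also bears two methyl groups. C7 carries the amino group and is drawn with a double bond to C3, and C3 has a methyl and a hydroxyl group of its own. In the product `C[C:1](C)=[C:7](N)[C:3](C)(O)[OH:5]`, O5 is bonded to C3, which now holds two hydroxyl groups, and the double bond is drawn between C7 and C1. In bond terms: C1-O5 breaks and C3-O5 forms. C7-C3 drops to a single bond, and C1-C7 rises to a double bond. The reacting atoms C1, C7, C3 and O5 make a ring of four at the saddle point.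

Now the forecast. The forecaster pictured O5 bridging C1 and C3 at once over the three-carbon frame. It reasoned that a purely covalent shift of this kind would be electronically unfavourable, so the transition state should show strong charge separation. The forecaster pictured hydroxide-like oxygen facing an allyl-type cation on C1, C7 and C3. It thought that this cation would be well stabilised by the two methyl groups on C1, the hydroxyl group on C3 and the amino group on C7, though it was probably mistaken about the amino group, which sits on the middle carbon of the allyl unit and can do little there to spread the charge. The forecaster argued that these donors should bring the barrier down, while the four-membered arrangement and the loss of the carbon-oxygen bond would keep it up. The forecaster judged the two sides to be close in stability, so it expected a central transition state. It expected O5 about equally distant from both carbons, with the breaking bond guessed somewhat the shorter of the two.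

Next, the saddle point as calculated, geometry before energy. The structure shows C3-O5 at 2.38 Å and C1-O5 at 2.34 Å at the transition state. For what lies behind the next numbers: the charges are IAO charges and the bond orders are of Wiberg's kind, in the IAO basis, at B3LYP-D3(BJ)/def2-SVP on the data set's geometries. The calculation gives a bond order of 0.25 for C3-O5 at the transition state and a bond order of 0.28 for C1-O5. On the carbon frame it gives a bond order of 1.32 for C7-C3 and a bond order of 1.42 for C1-C7. On how far each has come: C3-O5 has made 24% of its change in bond order, and C1-O5 has made 72% of its change in bond order. Averaged, the two forming and breaking bonds have made 48% of their change in bond order on average. The charges there are -0.85 e on O5, 0.35 e on C3 and 0.18 e on C1.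

For the energies, the convention: barriers are counted from the reactant as the data set optimised it on its own; unless something else is named they are given in electronic energy, in the gas phase, at B3LYP-D3/TZVP. The energies are the RGD1 data set's own, at B3LYP-D3/TZVP; the set assigned the saddle point to this reaction with a trained classifier and reports no path followed from it at a DFT level; bond orders and charges are ours, at B3LYP-D3(BJ)/def2-SVP on the data set's geometries. The calculation gives a barrier of 60.9 kcal/mol in electronic energy at B3LYP-D3/TZVP in the gas phase (above the reactant as the data set optimised it on its own). Between the two sides it gives a reaction energy in electronic energy at B3LYP-D3/TZVP in the gas phase (between the molecules of the two sides, each as the data set optimised it on its own) that comes to -1.7 kcal/mol. For the back reaction it gives a reverse barrier in electronic energy at B3LYP-D3/TZVP in the gas phase (above the product as the data set optimised it on its own) that comes to 62.6 kcal/mol.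

Verdicts, item by item. On the position of the saddle point: the blind forecast that the transition state would be central holds: the saddle point is central. On the forming bond: the blind forecast of 2.05 Å for C3-O5 at the transition state is 0.33 Å shorter than the calculated value. On the breaking bond: the forecast of 1.95 Å for C1-O5 is 0.39 Å shorter than the calculated value. On the barrier: the blind forecast of 40.0 kcal/mol for the barrier in electronic energy at B3LYP-D3/TZVP in the gas phase (above the reactant as the data set optimised it on its own) lies 20.9 kcal/mol under the calculated value.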